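Question: how high a barrier does the class of this cycloaddition suggest for the case at hand before its own calculation is consulted, and how does that estimate stand beside the calculated value?

Begin with the structures. The two reactants are `C[C:9](O)=[O:1]` and `C/[CH:8]=[CH:6]/N`. In the acid, C9 carries a methyl group, a hydroxyl group and the doubly bonded oxygen O1. In the second molecule, C8 carries a methyl group and C6 carries the amino group, and the two carbons are joined by a double bond. The product is `C[C:9]1(O)[O:1][CH:8](C)[CH:6]1N`, a ring of four atoms as drawn, made of C9, O1, C8 and C6. Reading from one side of the arrow to the other, two bonds form. C9-C6 forms, and O1-C8 forms. C6-C8 drops to a single bond, and C9-O1 drops to a single bond. Nothing leaves, and the substituents stay where they were. At the saddle point the reacting atoms form a ring of four atoms.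

How high is the climb to such a ring? Before the case's own calculation is opened, a set of related reactions can supply a starting value.

What makes these reactions one class: C9-C6 and O1-C8 form, and C6-C8 and C9-O1 change their bond order; two reactant molecules; the RGD1 data set, computed anew at B3LYP-D3(BJ)/def2-SVP. Nothing else is shared by rule. The numbers of the class are counted over 40 of the reactions of this class from the RGD1 data set that we have computed anew, each with a path of our own that joins its two ends.

An energy needs its convention, stated once: unless something else is named, an energy here is an electronic energy at ωB97M-V/def2-TZVP on geometries from B3LYP-D3(BJ)/def2-SVP in the gas phase, and a barrier is counted from the complex of the two partners. Over this set the calculations yield a median barrier of the class of 58.0 kcal/mol in electronic energy above the complex of the two partners. The spread around that anchor is marked at one end by a 10th-percentile barrier of the class of 35.1 kcal/mol. At the other end stands a 90th-percentile barrier of the class of 71.6 kcal/mol.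

What does the card say for this reaction, and where does it land? The reply comes in one clause: the class card's estimate of 57.3 kcal/mol for the barrier in electronic energy above the complex of the two partners at ωB97M-V/def2-TZVP//B3LYP-D3(BJ)/def2-SVP in the gas phase, made without this reaction, came out 10.9 kcal/mol too low. How trustworthy is an estimate of this sort across the set? The test of the card against itself returns a mean absolute error of 12.3 kcal/mol for the card's own estimate of the barrier in electronic energy (the median of the other members), each member left out in turn. By the same test, for 5% of the members the left-out estimate lies within two kcal/mol of the calculated barrier.

Now the case's own energies. For the closure of the ring from the two partners the calculation finds a barrier of 68.2 kcal/mol in electronic energy above the complex of the two partners at ωB97M-V/def2-TZVP//B3LYP-D3(BJ)/def2-SVP in the gas phase. The product side of the path lies at a reaction energy of 10.4 kcal/mol in electronic energy between the minima at the two ends of the path at ωB97M-V/def2-TZVP//B3LYP-D3(BJ)/def2-SVP in the gas phase. As for the place of the summit along the path, the saddle point is central.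

The lengths remain. How far apart are the bonding atoms at the summit? Across the set, the oxygen-carbon contact shows a median O1-C8 length of 2.13 Å at the transition states of the class, with a 90th-percentile O1-C8 length of 2.36 Å. For the carbon-carbon contact of this reaction, the class card's estimate of 1.83 Å for C9-C6 at the transition state, made without this reaction, came out 0.09 Å too short. For the other contact, the class card's estimate of 2.14 Å for O1-C8 at the transition state, made without this reaction, came out 0.08 Å too long. The optimised saddle point itself has lengths of 1.92 Å for C9-C6 and 2.06 Å for O1-C8 at the transition state. Which of the two new bonds has come further there? A word on the measure is needed: the bond orders are of Wiberg's kind, in the IAO basis, at B3LYP-D3(BJ)/def2-SVP. By that measure, at the transition state, C9-C6 is further along than O1-C8.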